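Reactant end of the path, every bond still as drawn on the left: `CC(=O)[N-:7]/[N+:9](C)=[N:1]/C.c1coc([C:2]#[CH:4])c1>>CC(=O)[N:7]1[N:9](C)[N:1](C)[CH:4]=[C:2]1c1ccco1`. As drawn, from left to right, this step is a 1,3-dipolar cycloaddition of an azimine to an alkyne.

Notes on the left side. The azimine `C/[N:1]=[N+:9](\C)[N-:7]C(C)=O` has an open chain of three nitrogens, N7, N9 and N1. N9 stands in the middle, with a methyl group and the formal plus charge. N7 holds the formal minus charge and an acetyl group, whose carbonyl carbon is bonded straight to N7. N1 has a methyl group of its own. N1-N9 is drawn as a double bond and N9-N7 as a single bond, so the two ends of the chain are N1 and N7. The alkyne `[CH:4]#[C:2]c1ccco1` has its triple bond between C4 and C2. C4 is the terminal carbon and bears one hydrogen. C2 bears a furan ring, attached directly through the ring carbon next to the ring oxygen.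

Now the right side. The product `CC(=O)[N:7]1[C:2](c2ccco2)=[CH:4][N:1](C)[N:9]1C` has a five-membered ring made of N7, N9, N1, C4 and C2, and the drawn formal charges are gone. Pairing up the ends: N1, the methyl-bearing end of the chain, meets C4, the carbon with the hydrogen, and a new bond N1-C4 forms. N7, the acetyl-bearing end, meets C2, the carbon with the furan ring, and a new bond N7-C2 forms. So two bonds form, and nothing breaks as drawn. N1-N9 drops to a single bond. C4-C2 goes from a triple bond to a double bond in the drawing. N9-N7 is drawn single on both sides.

Every substituent stays where it was: the acetyl group on N7, a methyl group on each of N9 and N1, the hydrogen on C4, the furan ring on C2. The three nitrogens now sit in a row inside the ring, and C4 and C2 complete it.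

At the saddle point the reacting atoms N7, N9, N1, C4 and C2 form a ring of five atoms. How far have N1-C4 and N7-C2 come at that point, and where does this step stand among its like?

How far a bond has come means the share that it has made of its change in Wiberg bond order between the path's two ends; energies are electronic, at B3LYP-D3(BJ)/def2-SVP, in the gas phase, counted from the complex of the two partners. The barrier comes to 17.8 kcal/mol, the reaction energy to -49.9 kcal/mol. The saddle point in numbers: N1-C4 2.02 Å (bond order 0.39) and N7-C2 2.37 Å (bond order 0.22). 29%: so far, on the mean, the two forming bonds have come at the saddle point; over 158 steps of the class, computed alike, the median is 30%, and the middle eight tenths run from 28% to 32%: this step lies at the lower edge of that span. Of these steps the half with a reaction energy of -51.5 kcal/mol or under has its saddle points at a median of 29%, the other half at 30%: in this class the two halves do not part clearly; this step is of the less downhill half. Beside two other classes computed alike, from the most downhill on, each with its median reaction energy and the median of how far the bonds have come at its saddle points: this step's own class, 158 steps: -51.5 kcal/mol, 30%; 415 steps of the kind a 1,3-dipolar cycloaddition of a nitrone to an alkene: -20.9 kcal/mol, 39%; 210 steps of the kind an electrocyclic ring opening of a cyclobutene: -9.5 kcal/mol, 45%.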